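`N#Cc1ccc([C@@H:7]([CH:5]=[CH2:9])[S:2][C:6]#[N:1])cc1`

Six reacting atoms make up the ring at the saddle point of this step, N1, C6, S2, C7, C5 and C9, and the reaction as drawn is `N#Cc1ccc([C@@H:7]([CH:5]=[CH2:9])[S:2][C:6]#[N:1])cc1>>N#Cc1ccc(/[CH:7]=[CH:5]\[CH2:9][N:1]=[C:6]=[S:2])cc1`. On the left, C7 carries a hydrogen, the benzene ring with its cyano group, the vinyl group made of C5 and C9, and S2. S2 is joined to C6, and C6 ends in N1. On the right, N1 is bonded to C9, and S2 and C7 are no longer bonded. So N1-C9 forms and S2-C7 breaks. C7-C5 rises to a double bond, C5-C9 drops to a single bond, and C6-S2 rises to a double bond. N1-C6 is drawn triple on the left and double on the right. As drawn, from left to right, this step is a [3,3]-sigmatropic rearrangement of an allylic cyanate or thiocyanate to an isocyanate or isothiocyanate.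

The saddle point and the minima on both sides were optimised at B3LYP-D3(BJ)/def2-SVP. A barrier quoted to me is always a barrier at some level, and I want the level beside the number. Two things stand open. How high is the barrier at the level of the optimisation, and what do other levels give for the same structures?

Unless something else is named, an energy here is an electronic energy at B3LYP-D3(BJ)/def2-SVP in the gas phase, and a barrier is counted from the reactant at its lowest located minimum. The calculation puts the step at a 15.3 kcal/mol barrier above the reactant at its lowest located minimum, in electronic energy at B3LYP-D3(BJ)/def2-SVP in the gas phase. Its balance from left to right is a reaction energy of -15.2 kcal/mol between the reactant and the product, each at its lowest located minimum, in electronic energy at B3LYP-D3(BJ)/def2-SVP in the gas phase.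

Next, every structure stays as it is, and two further calculations come in turn. The first is ωB97M-V/def2-TZVP. Here the step comes out with a 25.7 kcal/mol barrier above the reactant at its lowest located minimum, in electronic energy at ωB97M-V/def2-TZVP//B3LYP-D3(BJ)/def2-SVP in the gas phase. The balance of the step is a reaction energy of -6.5 kcal/mol between the reactant and the product, each at its lowest located minimum, in electronic energy at ωB97M-V/def2-TZVP//B3LYP-D3(BJ)/def2-SVP in the gas phase. With B3LYP-D3(BJ)/def2-SVP as the reference, ωB97M-V/def2-TZVP//B3LYP-D3(BJ)/def2-SVP gives a barrier, counted from the reactant at its lowest located minimum, that is 10.4 kcal/mol higher, in electronic energy in the gas phase.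

The second is ωB97X-D/def2-TZVP. These single points give the step a 24.9 kcal/mol barrier above the reactant at its lowest located minimum, in electronic energy at ωB97X-D/def2-TZVP//B3LYP-D3(BJ)/def2-SVP in the gas phase. For the balance there is a reaction energy of -10.5 kcal/mol between the reactant and the product, each at its lowest located minimum, in electronic energy at ωB97X-D/def2-TZVP//B3LYP-D3(BJ)/def2-SVP in the gas phase. With B3LYP-D3(BJ)/def2-SVP as the reference, ωB97X-D/def2-TZVP//B3LYP-D3(BJ)/def2-SVP gives a barrier, counted from the reactant at its lowest located minimum, that is 9.6 kcal/mol higher, in electronic energy in the gas phase.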